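On the board we have `CC(=O)/[CH:7]=[N+:9](/C)[O-:3].C/[CH:5]=[CH:8]\OC(F)(F)F>>CC(=O)[C@H:7]1[N:9](C)[O:3][C@H:5](C)[C@@H:8]1OC(F)(F)F`. C7 carries an acetyl group and is double-bonded to N9, which carries a methyl group and O3. In the other partner, C5 carries a methyl group and C8 a trifluoromethoxy group.

As drawn, from left to right, this step is a 1,3-dipolar cycloaddition of a nitrone to an alkene.

Two bonds form, C7-C8 and O3-C5, and C7-N9 and C8-C5 each drop to a single bond. The atoms C7, N9, O3, C5 and C8 make up the new ring of five.

What should we look for? One would expect the acetyl group to lower the nitrone's empty orbital and make C7 the better electrophilic site. The forecaster judged the trifluoromethoxy group a weak donor, and it expected only a fair orbital match. The forecaster reasoned that the trifluoromethoxy group would press against the acetyl group at some cost, but this is mistaken, as the two lie on opposite faces of the new ring. The forecaster also thought the s-trans carbonyl should give up a stabilizing contact with the nitrogen lone pair, another mistake, since N9 has no lone pair in the nitrone as drawn. It expected these effects to push the barrier somewhat above that of a plain nitrone and alkene. The forecaster reasoned that trading two pi bonds for two sigma bonds would make the step clearly exothermic. It reasoned that the lost conjugation of the acetyl group would trim that gain.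

Now we need an energy. Unless something else is named, barriers are counted from the separated molecules and given in electronic energy, in the gas phase, at ωB97M-V/def2-TZVP//B3LYP-D3(BJ)/def2-SVP. The calculation gives a barrier of 15.2 kcal/mol at ωB97M-V/def2-TZVP//B3LYP-D3(BJ)/def2-SVP in the gas phase, in electronic energy, above the separated molecules. The blind forecast of 15.5 kcal/mol for the barrier in electronic energy above the separated molecules at ωB97M-V/def2-TZVP//B3LYP-D3(BJ)/def2-SVP in the gas phase turned out 0.3 kcal/mol too high, which counts as a hit.

We start from that bare electronic figure and add terms one at a time. With zero-point energy we write a barrier of 16.1 kcal/mol at ωB97M-V/def2-TZVP//B3LYP-D3(BJ)/def2-SVP in the gas phase, in electronic energy with zero-point energy, above the separated molecules. Enthalpy brings a barrier of 15.6 kcal/mol at ωB97M-V/def2-TZVP//B3LYP-D3(BJ)/def2-SVP in the gas phase, in enthalpy, above the separated molecules. The step to free energy brings a barrier of 29.7 kcal/mol at ωB97M-V/def2-TZVP//B3LYP-D3(BJ)/def2-SVP in the gas phase, in free energy (harmonic, 1 atm), above the separated molecules.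

The treatment of low modes after Grimme places each vibration's entropy between that of a harmonic oscillator and that of a free rotor, the softer the vibration the closer to the rotor, and it leaves zero-point energy and enthalpy harmonic. With that treatment we have a barrier of 30.4 kcal/mol at ωB97M-V/def2-TZVP//B3LYP-D3(BJ)/def2-SVP in the gas phase, in free energy (low modes after Grimme, 1 atm), above the separated molecules. A change of standard state leaves us a barrier of 27.8 kcal/mol at ωB97M-V/def2-TZVP//B3LYP-D3(BJ)/def2-SVP in the gas phase, in free energy (harmonic, 1 M), above the separated molecules and a barrier of 28.5 kcal/mol at ωB97M-V/def2-TZVP//B3LYP-D3(BJ)/def2-SVP in the gas phase, in free energy (low modes after Grimme, 1 M), above the separated molecules.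

Next we keep the structures and change the method: one set of structures, the saddle point and the minima on both sides as optimised at B3LYP-D3(BJ)/def2-SVP, gives a barrier in electronic energy above the separated molecules in the gas phase of 11.1 kcal/mol at B3LYP-D3(BJ)/def2-SVP, 15.3 kcal/mol at ωB97X-D/6-311+G(d,p), 18.2 kcal/mol at ωB97X-D/def2-TZVP and 15.2 kcal/mol at ωB97M-V/def2-TZVP. We write the two shifts beside them. With B3LYP-D3(BJ)/def2-SVP as the reference, ωB97X-D/6-311+G(d,p)//B3LYP-D3(BJ)/def2-SVP gives a barrier, counted from the separated molecules, that is 4.2 kcal/mol higher, in electronic energy in the gas phase. With B3LYP-D3(BJ)/def2-SVP as the reference, ωB97X-D/def2-TZVP//B3LYP-D3(BJ)/def2-SVP gives a barrier, counted from the separated molecules, that is 7.1 kcal/mol higher, in electronic energy in the gas phase.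

Solvent goes on the board now. We take toluene: going from the gas phase to a conductor-like polarizable continuum model of toluene at B3LYP-D3(BJ)/def2-SVP, in electronic energy, raises the barrier, counted from the separated molecules, by 1.7 kcal/mol, and going from the gas phase to the SMD (solvation model based on density) continuum model of toluene at B3LYP-D3(BJ)/def2-SVP, in electronic energy, raises the barrier, counted from the separated molecules, by 2.1 kcal/mol. Acetonitrile is next: going from the gas phase to a conductor-like polarizable continuum model of acetonitrile at B3LYP-D3(BJ)/def2-SVP, in electronic energy, raises the barrier, counted from the separated molecules, by 3.0 kcal/mol, and going from the gas phase to the SMD (solvation model based on density) continuum model of acetonitrile at B3LYP-D3(BJ)/def2-SVP, in electronic energy, raises the barrier, counted from the separated molecules, by 2.8 kcal/mol.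

Where does the step lead?

The path ends with a reaction energy of -26.6 kcal/mol at ωB97M-V/def2-TZVP//B3LYP-D3(BJ)/def2-SVP in the gas phase, in electronic energy, between the minima at the two ends of the path.

The geometry's own method has a reaction energy of -18.7 kcal/mol at B3LYP-D3(BJ)/def2-SVP in the gas phase, in electronic energy, between the minima at the two ends of the path.

The calculation also holds a reaction energy of -33.7 kcal/mol at ωB97M-V/def2-TZVP//B3LYP-D3(BJ)/def2-SVP in the gas phase, in electronic energy, between the separate, relaxed molecules of the two sides.

The blind forecast of -24.0 kcal/mol for the reaction energy in electronic energy between the separate, relaxed molecules of the two sides at ωB97M-V/def2-TZVP//B3LYP-D3(BJ)/def2-SVP in the gas phase turned out 9.7 kcal/mol too high.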